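`C[C:7](O[CH:4]=[C:2](C)C)=[O:6]`

A: Start with the ring in which the bonds change: C7, C4, C2 and O6. At the saddle point these reacting atoms form a ring of four atoms.

B: Read it off the structures for me. What is joined to what in the reactant?

A: The reactant is `C[C:7](O[CH:4]=[C:2](C)C)=[O:6]`. C7 is the ester carbon. It carries a methyl group, the double-bonded O6 and the bridging oxygen. That oxygen is bonded to C4, and C4 is double-bonded to C2, which carries two methyl groups.

B: And the product?

A: `C[C@:7]12O[C@H:4]1[C:2](C)(C)[O:6]2`. C7-C4 forms and C2-O6 forms. C2-C4 drops to a single bond. C7-O6 drops to a single bond as well.

B: So two bonds form, none breaks, and the chain becomes a bicycle. Where were the geometries found?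

A: The saddle point and the minima on both sides were optimised at B3LYP-D3(BJ)/def2-SVP. Every other level is a single point on those structures. For the convention: energies are given in electronic energy at B3LYP-D3(BJ)/def2-SVP in the gas phase, unless something else is named, and a barrier is counted from the minimum at the reactant end of the path.

B: Then the open questions. How much does the barrier move when the level changes, and which way? What does this level without its dispersion term do?

A: Taking that one to begin with, set against B3LYP-D3(BJ)/def2-SVP, B3LYP/def2-SVP//B3LYP-D3(BJ)/def2-SVP moves the barrier, counted from the minimum at the reactant end of the path, by 0.8 kcal/mol, which counts as about the same, both in electronic energy in the gas phase.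

B: Next, the two levels with the triple-zeta basis set.

A: For the one, set against B3LYP-D3(BJ)/def2-SVP, M06-2X/def2-TZVP//B3LYP-D3(BJ)/def2-SVP raises the barrier, counted from the minimum at the reactant end of the path, by 1.3 kcal/mol, both in electronic energy in the gas phase.

B: And the other?

A: There, set against B3LYP-D3(BJ)/def2-SVP, ωB97M-V/def2-TZVP//B3LYP-D3(BJ)/def2-SVP lowers the barrier, counted from the minimum at the reactant end of the path, by 1.4 kcal/mol, both in electronic energy in the gas phase.

B: Now the heights themselves, in the same order. How high is the climb from the open-chain ester to the four-atom ring?

A: In the calculation, the barrier in electronic energy above the minimum at the reactant end of the path in the gas phase, always with the saddle point and the minima on both sides as optimised at B3LYP-D3(BJ)/def2-SVP, comes to 77.1 kcal/mol at B3LYP-D3(BJ)/def2-SVP, 77.8 kcal/mol at B3LYP/def2-SVP, 78.4 kcal/mol at M06-2X/def2-TZVP and 75.7 kcal/mol at ωB97M-V/def2-TZVP.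

B: One thing is left. Where does the bicycle lie against the ester, level by level?

A: At the geometry's own level the computed result is a 41.4 kcal/mol reaction energy in electronic energy between the minima at the two ends of the path at B3LYP-D3(BJ)/def2-SVP in the gas phase.

B: With the dispersion term left off?

A: That single point gives a 41.5 kcal/mol reaction energy in electronic energy between the minima at the two ends of the path at B3LYP/def2-SVP//B3LYP-D3(BJ)/def2-SVP in the gas phase.

B: And the remaining two?

A: The next single point yields a 36.6 kcal/mol reaction energy in electronic energy between the minima at the two ends of the path at M06-2X/def2-TZVP//B3LYP-D3(BJ)/def2-SVP in the gas phase.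

B: The last one?

A: It comes out as a 35.9 kcal/mol reaction energy in electronic energy between the minima at the two ends of the path at ωB97M-V/def2-TZVP//B3LYP-D3(BJ)/def2-SVP in the gas phase.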